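Notes to self, starting with the groups on the reacting atoms, straight from the drawing: `CC(=O)/[CH:2]=[N+:3](\C)[CH2-:5].CC(=O)N[CH:4]=[CH2:1]>>CC(=O)N[C@@H:4]1[CH2:5][N:3](C)[C@@H:2](C(C)=O)[CH2:1]1`. As drawn, from left to right, this step is a 1,3-dipolar cycloaddition of an azomethine ylide to an alkene. In the ylide `[CH2-:5]/[N+:3](C)=[CH:2]/C(C)=O`, C2 carries one hydrogen and an acetyl group and is double-bonded to N3. N3 carries a methyl group and the formal positive charge, and it links C2 to C5, a methylene end with the formal negative charge. The alkene `[CH2:1]=[CH:4]NC(C)=O` has two unlike ends: C4 carries one hydrogen and the acetamido group, attached through its nitrogen, while C1 is a methylene end. Two bonds form, C2-C1 and C5-C4, and C1-C4 and C2-N3 each drop to a single bond. The product `CC(=O)N[C@H:4]1[CH2:1][C@H:2](C(C)=O)[N:3](C)[CH2:5]1` has a new five-membered ring with an uncharged N3 in it: C2 now bears the acetyl group, N3 and C1, and C4 bears the acetamido group, C1 and C5. Geometries from B3LYP-D3(BJ)/def2-SVP; on them electronic energies in the gas phase, barriers from the separated molecules. This step's barrier is 2.3 kcal/mol at B3LYP-D3(BJ)/def2-SVP and 4.9 kcal/mol at ωB97M-V/def2-TZVP: it moves by +2.6 kcal/mol. That move has a median of +3.7 kcal/mol in its class (170 steps computed alike) and runs from +2.4 kcal/mol to +5.0 kcal/mol in eight of ten: this step lies inside that span. For a next step computed alike expect the barrier at ωB97M-V/def2-TZVP within 1.3 kcal/mol of its barrier at B3LYP-D3(BJ)/def2-SVP plus the class's median: of the steps counted, eight of ten or more bear that out. With no median added, this step's two barriers, 2.3 kcal/mol and 4.9 kcal/mol, are 2.6 kcal/mol apart; adding the median gives 6.0 kcal/mol and leaves 1.1 kcal/mol: within the allowance. This step is not among the 170 steps counted.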